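Bonds to make and break, by the labels of `[BH3-:7][NH3+:4].COC[C:2](c1ccccc1Cl)=[O:6]>>[BH2:7][NH2:4].COC[C@@H:2](c1ccccc1Cl)[OH:6]`: H4-O6 and H7-C2 form, H4-N4 and B7-H7 break. As drawn, from left to right, this step is a transfer of two hydrogens from an amine borane to a carbonyl group. The amine borane is two heavy atoms, B7 and N4, joined by one bond. B7 carries three hydrogens, H7 among them, and a formal negative charge; N4 carries three hydrogens, H4 among them, and a formal positive charge. Nothing else is attached to either atom. The other molecule, `COC[C:2](=[O:6])c1ccccc1Cl`, is a ketone. Its carbonyl carbon C2 is double-bonded to O6 and has two further neighbours. One is a methylene carbon that leads through an ether oxygen to a methyl group, so that side is a methoxymethyl group. The other is a benzene ring, six-membered as drawn, with a chlorine on the ring carbon next to the one attached to C2. Neither C2 nor O6 has a hydrogen on it in the ketone. Two hydrogens have to travel: H7 from B7 to C2, H4 from N4 to O6. They leave neighbouring atoms and arrive on neighbouring atoms. C2-O6 drops to a single bond. B7-N4 is drawn as a single line on both sides of the arrow. In the alcohol, C2 now bears the former H7 and a hydroxyl oxygen O6 with the former H4 on it, beside the methoxymethyl group and the chlorophenyl ring: four different substituents, drawn with one defined configuration. B7 and N4 are left with two hydrogens each and no formal charges. Both barriers are electronic energies in the gas phase, counted from the complex of the two partners, on geometries from B3LYP-D3(BJ)/def2-SVP. From the separated molecules this step's barrier at M06-2X/def2-TZVP reads 1.5 kcal/mol; they first bind to a complex 11.2 kcal/mol below them, and from that complex the barriers here are counted. At M06-2X/def2-TZVP this step's barrier is 12.7 kcal/mol, at ωB97M-V/def2-TZVP 14.6 kcal/mol: a move by +1.9 kcal/mol. Its class, 155 steps computed alike, has a median of +2.3 kcal/mol for that change, with eight of ten from +1.7 kcal/mol to +2.9 kcal/mol: this step lies inside that span. For a next step of this class computed alike: add the class's median to the barrier at M06-2X/def2-TZVP and allow for 0.6 kcal/mol: in eight of ten or more of these steps the sum lay that near the barrier at ωB97M-V/def2-TZVP. On this step itself 12.7 kcal/mol with the median added gives 15.0 kcal/mol, 0.4 kcal/mol from the 14.6 kcal/mol at ωB97M-V/def2-TZVP: within that allowance; taken as it is, the barrier at M06-2X/def2-TZVP misses that at ωB97M-V/def2-TZVP by 1.9 kcal/mol; this step is one of the 155 steps counted.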